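I begin at the reactant end of the path, with the five-membered ring whole. The step as drawn is `CCc1cccc(-[c:2]2[n:7][s:3][c:9](=O)[o:5]2)c1>>CCc1cccc([C:2]#[N+:7][S-:3])c1.O=[C:9]=[O:5]`. The step drawn here, read from left to right, is a loss of carbon dioxide from a 1,3,4-oxathiazol-2-one to a nitrile sulfide.

I read the reactant with its labels: `CCc1cccc(-[c:2]2[n:7][s:3][c:9](=O)[o:5]2)c1`. I walk around the ring. C2 is bonded to N7, N7 to S3, S3 to C9, C9 to O5, and O5 back to C2. That makes five ring atoms. C9 carries a carbonyl oxygen outside the ring. C2 carries a benzene ring with an ethyl group in the meta position. That aryl group appears on both sides of the arrow as the same group, so I set it aside.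

Now the right side. `CCc1cccc([C:2]#[N+:7][S-:3])c1` is a chain of three atoms on the aryl group: C2, N7, S3. It is drawn with a triple bond between C2 and N7, a positive charge on N7 and a negative charge on S3. `O=[C:9]=[O:5]` holds C9, O5 and the carbonyl oxygen. So two ring atoms leave in carbon dioxide, and three stay on the aryl group.

I commit to the bookkeeping. Two bonds must break: C2-O5 and S3-C9. No bond forms between atoms that were apart. On the right S3 keeps only N7 as a neighbour, and O5 keeps only C9. The two breaking bonds share no atom. C9-O5 joins them on one side of the ring, and N7 joins them on the other. Two bonds stay and change their order: C2-N7 and C9-O5.

That leaves me two questions. Where along the path does the transition state lie? And do C2-O5 and S3-C9 change together, or one after the other? I leave both open and follow the atoms.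

I need a footing for the numbers. What follows is electronic energy at B3LYP-D3(BJ)/def2-SVP in the gas phase wherever nothing else is named, with each barrier counted from the minimum at the reactant end of the path. The charges are IAO charges and the bond orders are of Wiberg's kind, in the IAO basis. I track the two breaking bonds, each by its length and its order.

I stop on the climb and look at that pair. At 27% of the stretch of the path in which the bonds change the electronic energy at B3LYP-D3(BJ)/def2-SVP in the gas phase is 26.1 kcal/mol above the minimum at the reactant end of the path, with C2-O5 at 1.79 Å (bond order 0.61), S3-C9 at 2.01 Å (0.77).

Now the top of the path. Where is it? The transition state lies at 48% of the stretch of the path in which the bonds change. Judged by how far the bond changes have come, the transition state is late.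

How high is it? The calculation gives a 33.5 kcal/mol barrier in electronic energy above the minimum at the reactant end of the path at B3LYP-D3(BJ)/def2-SVP in the gas phase. Beside it stands a 41.1 kcal/mol barrier in electronic energy above the minimum at the reactant end of the path at ωB97M-V/def2-TZVP//B3LYP-D3(BJ)/def2-SVP in the gas phase.

Next comes my second question. I put the two breaking bonds side by side. Along the path S3-C9 lags behind C2-O5. C2-O5 is further along than S3-C9 at the transition state. I place each bond on the path. C2-O5 reaches half of its change at 32% of the stretch of the path in which the bonds change. S3-C9 reaches half of its change at 48% of that stretch.

I go on past the crest and look at the same pair on the other side. At 73% of the stretch of the path in which the bonds change the electronic energy at B3LYP-D3(BJ)/def2-SVP in the gas phase is 27.6 kcal/mol above the minimum at the reactant end of the path, with C2-O5 at 2.30 Å (bond order 0.07), S3-C9 at 2.44 Å (0.26).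

At 73% of that stretch the path is not yet at its end: the energy there lies 19.2 kcal/mol above the minimum at the product end of the path. The step comes with an 8.4 kcal/mol reaction energy in electronic energy between the minima at the two ends of the path at B3LYP-D3(BJ)/def2-SVP in the gas phase.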